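Reaction as drawn, fluoro member: `Br[c:6]1o[cH:5][cH:7][cH:2]1.FC[CH:4]=[O:9]>>FC[C@H:4]1[C@:6]2(Br)O[C@@H:5]([CH:7]=[CH:2]2)[O:9]1`. The other member swaps only the aldehyde, `[O:9]=[CH:4]CF` for `COC(=O)OC[CH:4]=[O:9]`, and `Br[c:6]1[cH:2][cH:7][cH:5]o1` appears in both. Reading the drawing: C6 of the furan carries the bromine and sits next to the ring oxygen, and C5 is the other carbon beside that oxygen. C4 is the aldehyde carbon and O9 its oxygen. Two bonds form, C6-C4 and C5-O9, and the reacting atoms close a ring of six atoms on an endo path.

The varied group stands on neither C4 nor O9. It hangs on the methylene carbon attached to C4, one atom away from a carbon that takes on a new bond. In the fluoro member that methylene carries a fluorine, and in the methoxycarbonyloxy member it carries the oxygen of a carbonate.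

From these structures the forecaster reasoned that the barrier would be set mainly by how electron-poor C4 could be made. It argued that both groups would pull electron density through the one saturated carbon. It thought fluorine would pull harder than the carbonate oxygen. The forecaster expected that oxygen to be partly tied up in conjugation with its own carbonyl. It assumed that the side effects of the larger group would roughly cancel. It concluded that the fluoro member should have the lower barrier, and it guessed a definite size for the gap.

Before any energy: unless the sentence names something else, read every energy as electronic energy at ωB97M-V/def2-TZVP on geometries from B3LYP-D3(BJ)/def2-SVP in the gas phase and every barrier as measured from the separated molecules. On the ordering of the two barriers: the blind forecast that the fluoro member would have the lower barrier does not hold: the barrier in electronic energy above the separated molecules at ωB97M-V/def2-TZVP//B3LYP-D3(BJ)/def2-SVP in the gas phase for the methoxycarbonyloxy member, 20.2 kcal/mol, is lower than that for the fluoro member, 21.5 kcal/mol. The blind forecast of 1.5 kcal/mol for the gap by which the fluoro member would lie below the other, both barriers taken in electronic energy above the separated molecules at ωB97M-V/def2-TZVP//B3LYP-D3(BJ)/def2-SVP in the gas phase, came out 2.8 kcal/mol too large. Member to member, the barrier in electronic energy above the separated molecules at ωB97M-V/def2-TZVP//B3LYP-D3(BJ)/def2-SVP in the gas phase of the methoxycarbonyloxy member lies 1.3 kcal/mol below that of the fluoro member.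

Now the two transition states. By bond order is meant the Wiberg bond order in the IAO basis, at B3LYP-D3(BJ)/def2-SVP. The varied group stands beside C4. The bond to ask about is C6-C4, and then C5-O9 at the aldehyde oxygen. Bond by bond, the two members are about the same in the mean share of their change in bond order that the two forming bonds have made, the share of its change in bond order that C6-C4 has made, the share of its change in bond order that C5-O9 has made and the synchronicity, all at the transition state. On position along the path, the transition state is central in both members.

Where the step ends: the products are `FC[C@@H:4]1[O:9][C@@H:5]2[CH:7]=[CH:2][C@@:6]1(Br)O2` and `COC(=O)OC[C@@H:4]1[O:9][C@@H:5]2[CH:7]=[CH:2][C@@:6]1(Br)O2`, each with the bromine on the bridgehead carbon C6. As drawn, C2-C7 rises to a double bond, while C6-C2, C7-C5 and C4-O9 each drop to a single bond. For the energy of the step, the reaction energy in electronic energy between the separate, relaxed molecules of the two sides at ωB97M-V/def2-TZVP//B3LYP-D3(BJ)/def2-SVP in the gas phase for the methoxycarbonyloxy member, -3.7 kcal/mol, is lower than that for the fluoro member, -2.1 kcal/mol. Last comparison, from the method behind the geometries: the barrier in electronic energy above the separated molecules at B3LYP-D3(BJ)/def2-SVP in the gas phase for the fluoro member, 19.5 kcal/mol, is higher than that for the methoxycarbonyloxy member, 17.8 kcal/mol.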